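`OCC1C[O:5][CH2:7]1`

The bonds H7a-H7b, C7-H7a and C7-H7b are the ones to be made and broken in `OCC1C[O:5][CH2:7]1>>[H][H].OC[C@H]1C[O+:5]=[C-:7]1`. The steps of one class all share one pattern of changing bonds between the same elements; in this step a hydrogen-hydrogen bond forms, two carbon-hydrogen bonds break and a carbon-oxygen single bond becomes a double bond; the members are steps that start from one molecule, taken from two public data sets and computed anew. The sorting looks at the changing bonds and at which of them share an atom, at nothing beyond in the molecule; the members hold up to 8 non-hydrogen atoms.

What is the reactant? It is one neutral molecule, a saturated four-membered ring of three carbons and one oxygen, O5. The ring carbon opposite O5 carries a hydroxymethyl group, and the two ring methylene carbons flank O5.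

What do the named atoms hold at the start? C7 is one of those methylene carbons, bonded to O5, to the ring carbon with the hydroxymethyl group, and to H7a and H7b. O5 bears no hydrogen and is bonded to C7 and to the other methylene carbon.

Where do the hydrogens end up? C7-H7a and C7-H7b break and H7a-H7b forms, so H7a and H7b make up one molecule of dihydrogen, `[H][H]`.

What is new in the ring? O5-C7 rises to a double bond. In `OC[C@@H]1[C-:7]=[O+:5]C1`, C7 bears no hydrogen and a formal negative charge, O5 bears a formal positive charge, and the molecule as a whole is neutral.

What shape do the named atoms take at the saddle point? C7, H7a and H7b form a ring there, and O5 lies outside it.

The two barriers told here count from the minimum at the reactant end of the path; in this class one molecule passes through the saddle point; all at B3LYP-D3(BJ)/def2-SVP, geometries and harmonic frequencies too, as an ideal gas at 298.15 K and 1 atm. The Gibbs free energy of activation is the electronic barrier plus the changes in zero-point energy and thermal enthalpy, plus the entropy term, which is minus the temperature times the change in entropy. This step's barrier is 86.8 kcal/mol in electronic energy and 80.6 kcal/mol in free energy: a correction of -6.2 kcal/mol. Among 64 steps of this class the correction runs from -7.2 kcal/mol to -6.1 kcal/mol in four cases of five, with -6.5 kcal/mol as its median; the step told here lies inside that range. Taking 6.5 kcal/mol off the electronic barrier of each of these steps gave the one in free energy to within 0.7 kcal/mol in at least four cases in five: the margin to keep. On this step the rule predicts 80.3 kcal/mol, the calculation finds 80.6 kcal/mol, 0.3 kcal/mol away, inside the margin.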